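`FC(F)[C:4]#[CH:7].C[B:3](C)[Cl:6]`

Two methyl groups and a chlorine, Cl6, sit on the boron B3 of `C[B:3](C)[Cl:6]`. In `FC(F)[C:4]#[CH:7]` the triple bond runs from C4, which carries the difluoromethyl group, to C7, which carries a hydrogen. The step as drawn is `FC(F)[C:4]#[CH:7].C[B:3](C)[Cl:6]>>C[B:3](C)/[C:4](C(F)F)=[CH:7]\[Cl:6]`. As drawn, from left to right, this step is a haloboration of an alkyne, boron and the halogen adding to one side over four centres. Read from the two sides, B3-Cl6 breaks, C4-B3 forms and C7-Cl6 forms; C4-C7, drawn triple on the left, stands double on the right. In the product, B3 keeps both methyl groups, C4 bears the boron and the difluoromethyl group, and C7 bears the chlorine and the hydrogen.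

The saddle point of this step and the minima on both sides were optimised at B3LYP-D3(BJ)/def2-SVP in gas phase, and every other level named below is a single point on those geometries. Three questions are open. How high is the barrier at the level of the optimisation? What does each of the other levels give for this saddle point? And how far does each of those numbers stand from the first? Here the level is B3LYP-D3(BJ)/def2-SVP in the gas phase, energies are told in electronic energy and a barrier is measured from the separated molecules, save where something else is named.

For the saddle point of the drawn step, the calculation finds a 15.5 kcal/mol barrier at B3LYP-D3(BJ)/def2-SVP in the gas phase, in electronic energy, above the separated molecules. The first single point on these structures brings a 21.8 kcal/mol barrier at B3LYP/6-31G(d)//B3LYP-D3(BJ)/def2-SVP in the gas phase, in electronic energy, above the separated molecules. The second single point yields a 12.3 kcal/mol barrier at PBE0-D3(BJ)/def2-SVP//B3LYP-D3(BJ)/def2-SVP in the gas phase, in electronic energy, above the separated molecules. Three further levels differ from one another in basis set alone. The first of these comes to a 17.5 kcal/mol barrier at ωB97X-D/def2-SVP//B3LYP-D3(BJ)/def2-SVP in the gas phase, in electronic energy, above the separated molecules. Its neighbour, with the second basis set, delivers a 20.7 kcal/mol barrier at ωB97X-D/6-311+G(d,p)//B3LYP-D3(BJ)/def2-SVP in the gas phase, in electronic energy, above the separated molecules. The third basis set brings a 21.3 kcal/mol barrier at ωB97X-D/def2-TZVP//B3LYP-D3(BJ)/def2-SVP in the gas phase, in electronic energy, above the separated molecules.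

Now the reaction energies, taken for the same six levels and in the same order. Between the two sides of the step the calculation places a reaction energy of -21.0 kcal/mol at B3LYP-D3(BJ)/def2-SVP in the gas phase, in electronic energy, between the separate, relaxed molecules of the two sides. The first single point yields a reaction energy of -16.0 kcal/mol at B3LYP/6-31G(d)//B3LYP-D3(BJ)/def2-SVP in the gas phase, in electronic energy, between the separate, relaxed molecules of the two sides. The second brings a reaction energy of -24.1 kcal/mol at PBE0-D3(BJ)/def2-SVP//B3LYP-D3(BJ)/def2-SVP in the gas phase, in electronic energy, between the separate, relaxed molecules of the two sides. Of the three levels that differ in basis set alone, the first returns a reaction energy of -21.5 kcal/mol at ωB97X-D/def2-SVP//B3LYP-D3(BJ)/def2-SVP in the gas phase, in electronic energy, between the separate, relaxed molecules of the two sides. The second delivers a reaction energy of -17.6 kcal/mol at ωB97X-D/6-311+G(d,p)//B3LYP-D3(BJ)/def2-SVP in the gas phase, in electronic energy, between the separate, relaxed molecules of the two sides. The third comes to a reaction energy of -17.7 kcal/mol at ωB97X-D/def2-TZVP//B3LYP-D3(BJ)/def2-SVP in the gas phase, in electronic energy, between the separate, relaxed molecules of the two sides.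

That leaves the last question, the distance of each barrier from the one at the level of the optimisation, again in the same order. Going from B3LYP-D3(BJ)/def2-SVP to B3LYP/6-31G(d)//B3LYP-D3(BJ)/def2-SVP, in electronic energy in the gas phase, raises the barrier, counted from the separated molecules, by 6.3 kcal/mol. For the second single point, going from B3LYP-D3(BJ)/def2-SVP to PBE0-D3(BJ)/def2-SVP//B3LYP-D3(BJ)/def2-SVP, in electronic energy in the gas phase, lowers the barrier, counted from the separated molecules, by 3.2 kcal/mol. Among the three levels that differ in basis set alone, going from B3LYP-D3(BJ)/def2-SVP to ωB97X-D/def2-SVP//B3LYP-D3(BJ)/def2-SVP, in electronic energy in the gas phase, raises the barrier, counted from the separated molecules, by 2.0 kcal/mol. For the second of them, going from B3LYP-D3(BJ)/def2-SVP to ωB97X-D/6-311+G(d,p)//B3LYP-D3(BJ)/def2-SVP, in electronic energy in the gas phase, raises the barrier, counted from the separated molecules, by 5.2 kcal/mol. And for the third, going from B3LYP-D3(BJ)/def2-SVP to ωB97X-D/def2-TZVP//B3LYP-D3(BJ)/def2-SVP, in electronic energy in the gas phase, raises the barrier, counted from the separated molecules, by 5.8 kcal/mol.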